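The forecaster in this case could see the two structures, the bonds that change, the level of theory, the medium and what was asked; it could see no number of the calculation. The reaction as drawn is `c1ccc([CH:6]=[N+:3]=[N-:4])cc1.C/[CH:9]=[CH:5]\C=O>>C[C@@H:9]1[N:4]=[N:3][C@@H:6](c2ccccc2)[C@@H:5]1C=O`. As drawn, from left to right, this step is a 1,3-dipolar cycloaddition of a diazo compound to an alkene. Partner A is `[N-:4]=[N+:3]=[CH:6]c1ccccc1`, which bears N3, N4 and C6, and partner B is `C/[CH:9]=[CH:5]\C=O`, which bears C5 and C9.

Read from the drawing, C6 carries the phenyl group and is double-bonded to N3, which is double-bonded in turn to the terminal N4. N3 bears the formal positive charge and N4 the formal negative charge. In partner B, C5 carries the aldehyde group and C9 carries the methyl group, and these two substituents stand cis on the double bond C5-C9. Two bonds form, C6-C5 and N4-C9, and a ring of five atoms closes: C5, C6, N3, N4 and C9. C6-N3 drops to a single bond, and C5-C9 drops to a single bond. In the product as drawn, N3 and N4 are joined by a double bond.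

From these structures the forecaster reasoned that C6 would be the nucleophilic end of the dipole. The forecaster expected the phenyl group to delocalize charge there and to make partner A somewhat less reactive. The forecaster assumed that the aldehyde group would activate the alkene and that C5 would be the site where C6 bonds. The forecaster thought the methyl group on C9 would slow the approach of N4. The forecaster expected a saddle point with C6-C5 as the tighter contact and N4-C9 still long. The forecaster judged both partners to be rather stabilized and the reaction to be strongly exergonic. The forecaster concluded that these features and the long bonds would place the transition state early. The forecaster reasoned that the barrier would have to include lost translational and rotational freedom and the distortion of both partners.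

Turning to the calculation, the path has a single stage. The reacting atoms at its transition state form a ring of five atoms, and the carbonyl group on C5 is s-trans, with its oxygen on the side of its bond to C5 away from the double bond C5-C9. The saddle point shows C6-C5 measuring 2.27 Å at the transition state. The forecast of 2.22 Å for C6-C5 turned out 0.05 Å too short, which counts as a hit. The path ends with C6-C5 measuring 1.55 Å at the product end of the path. At the same saddle point the calculation places N4-C9 measuring 2.09 Å at the transition state. The forecast of 2.60 Å for N4-C9 turned out 0.51 Å too long. For this bond the path closes with N4-C9 measuring 1.49 Å at the product end of the path.

Lengths give one view of the saddle point, and bond orders give another. By bond order is meant the Wiberg bond order in the IAO basis, by charge the IAO charge, at B3LYP-D3(BJ)/def2-SVP. The bond order of C6-C5 at the transition state, 0.31, is smaller than that of N4-C9, 0.40. The bonds inherited from the partners appear with C6-N3 with a bond order of 1.26 at the transition state, C5-C9 with a bond order of 1.43 and N4-N3 with a bond order of 2.21. C6-C5 stands at 32% of its change in bond order, and N4-C9 stands at 41% of its change in bond order. On average the two forming bonds stand at 37% of their change in bond order. The step has a synchronicity of 0.87 at the transition state. For the place of the saddle point on the path, the blind forecast that the transition state would be early holds: the transition state is early.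

Atom by atom, C6 carries -0.23 e on C6 at the reactant end of the path, then -0.08 e on C6 at the transition state. On partner B, C5 carries -0.20 e on C5 at the reactant end of the path, then -0.22 e on C5 at the transition state.

The energies come next. The level is ωB97M-V/def2-TZVP//B3LYP-D3(BJ)/def2-SVP in the gas phase, the energies are given in free energy (harmonic, 1 atm) and a barrier is counted from the complex of the two partners, unless something else is named. Bending each partner into its saddle-point shape has a price, and the electronic distortion energy of partner B at B3LYP-D3(BJ)/def2-SVP in the gas phase, 8.3 kcal/mol, is smaller than that of partner A, 22.3 kcal/mol. Against that stands an electronic interaction energy of -20.7 kcal/mol between the two distorted partners at the transition state at B3LYP-D3(BJ)/def2-SVP in the gas phase. Across the whole path the calculation reaches a reaction energy of -21.3 kcal/mol between the minima at the two ends of the path, in free energy (harmonic, 1 atm) at ωB97M-V/def2-TZVP//B3LYP-D3(BJ)/def2-SVP in the gas phase. For the climb, one figure is a 10.0 kcal/mol barrier above the separated molecules, in electronic energy at B3LYP-D3(BJ)/def2-SVP in the gas phase. A second figure is a 22.6 kcal/mol barrier above the complex of the two partners, in free energy (harmonic, 1 atm) at ωB97M-V/def2-TZVP//B3LYP-D3(BJ)/def2-SVP in the gas phase. The blind forecast of 22.0 kcal/mol for the barrier in free energy (harmonic, 1 atm) above the complex of the two partners at ωB97M-V/def2-TZVP//B3LYP-D3(BJ)/def2-SVP in the gas phase turned out 0.6 kcal/mol too low, which counts as a hit.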